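Start with the drawing on the board: `N#Cc1ccc([C:9]#[N+:2][CH2-:5])cc1.CCC[C:6]#[N:7]>>CCC[C:6]1=[N:7][CH2:5][N:2]=[C:9]1c1ccc(C#N)cc1`. On the left you have a molecule whose atom C9 carries a benzene ring, and that ring bears a cyano group para to C9. Right next to C9 sits N2, triply bonded to C9 and carrying the formal plus charge. N2 in turn holds C5, a methylene end with the formal minus charge. So you can read off a chain of three reacting atoms, C9, N2 and C5, with a charge drawn on N2 and on C5. Now turn to the partner. Its C6 carries a propyl chain and is triply bonded to N7, and N7 carries no other group. On the right of the arrow the drawing holds a five-membered ring. Walk round that ring and you meet C6, N7, C5, N2 and C9, and then C6 again. C6 still has its propyl chain, and C9 still has its benzene ring with the cyano group. Compare the two sides and you see where the ends of the chain go: C9 is now joined to C6, and C5 is now joined to N7. So two bonds form, C9-C6 and C5-N7. C6-N7 and C9-N2, triple on the left, are drawn double on the right.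

As drawn, from left to right, this step is a 1,3-dipolar cycloaddition of a nitrile ylide to a cyano group.

You need two conventions for what comes next. The setting, unless another is named: electronic energy, B3LYP-D3(BJ)/def2-SVP, the gas phase, with a barrier measured from the complex of the two partners. Bond orders are Wiberg bond orders in the IAO basis.

Keep your eye on C9 and C6, and on C5 and N7. 2% into the stretch of the path in which the bonds change, the electronic energy at B3LYP-D3(BJ)/def2-SVP in the gas phase stands at 9.4 kcal/mol above the complex of the two partners; C9-C6 is 2.62 Å long (bond order 0.07), C5-N7 is 2.76 Å long (0.04).

Where does the transition state lie? The transition state is reached at 39% of the stretch of the path in which the bonds change. And how high is the climb to it? The calculation gives a 14.6 kcal/mol barrier above the complex of the two partners, in electronic energy at B3LYP-D3(BJ)/def2-SVP in the gas phase. Beside it stands a 16.0 kcal/mol barrier above the complex of the two partners, in electronic energy at ωB97M-V/def2-TZVP//B3LYP-D3(BJ)/def2-SVP in the gas phase.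

Do C9-C6 and C5-N7 change together or one after the other? Along the path C9-C6 and C5-N7 change together.

Now return to C9 and C6, and to C5 and N7. 98% into the stretch of the path in which the bonds change, the electronic energy at B3LYP-D3(BJ)/def2-SVP in the gas phase stands at 37.1 kcal/mol below the complex of the two partners; C9-C6 is 1.64 Å long (bond order 0.94), C5-N7 is 1.49 Å long (0.99). The point at 98% of that stretch is not the path's end: its energy stands 14.0 kcal/mol above the minimum at the product end of the path. For the whole step the calculation gives a -51.1 kcal/mol reaction energy between the minima at the two ends of the path, in electronic energy at B3LYP-D3(BJ)/def2-SVP in the gas phase.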